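`CC[C:7]1([O:2][CH:8]=O)C[CH:9]1C`

A ring of four atoms at the saddle point, C7, O2, C8 and C9, holds every bond that changes in the reaction `CC[C:7]1([O:2][CH:8]=O)C[CH:9]1C>>CC[C:7](C[CH:9](C)[CH:8]=O)=[O:2]`. A carbon-carbon bond forms, a carbon-carbon bond breaks, a carbon-oxygen bond breaks and a carbon-oxygen single bond becomes a double bond: this pattern the step shares with the other members of its class, steps that start from one molecule, all from two public data sets, all recomputed at one level. For the class it counts which bonds change and which of them share an atom, nothing else in the molecule; no member has more than 10 non-hydrogen atoms. The reactant `CC[C:7]1([O:2][CH:8]=O)C[CH:9]1C` is a neutral molecule built on a three-membered carbon ring of C7, C9 and an unlabelled methylene carbon. C7 bears an ethyl group and the oxygen O2 and carries no hydrogen. C9 bears a methyl group and one hydrogen. O2 links C7 to C8, the carbon of a formate group, and C8 carries one hydrogen and a doubly bonded oxygen that has no label. C9 and C8 stand three bonds apart in the reactant, along the path through C7 and O2. The ring bond C7-C9 breaks, the ester bond C8-O2 breaks, the new bond C9-C8 forms, and C7-O2 rises to a double bond. The product `CC[C:7](=[O:2])C[CH:9](C)[CH:8]=O` is a neutral open chain with no ring, in which O2 is the ketone oxygen on C7, which also bears the ethyl group and the methylene carbon. C9 bears the methyl group, one hydrogen and the methylene carbon, and its new neighbour C8 is an aldehyde carbon. The ketone carbon C7 and the aldehyde carbon C8 are separated by the methylene carbon and C9. In this class one molecule passes through the saddle point; its barriers here are measured from the minimum at the reactant end of the path, at B3LYP-D3(BJ)/def2-SVP, on that level's own geometries and harmonic frequencies, the gas ideal at 1 atm, 298.15 K. To the electronic barrier are added the changes in zero-point energy and thermal enthalpy and the entropy term, which is minus the temperature times the change in entropy. In electronic energy the barrier is 60.7 kcal/mol, in free energy 57.5 kcal/mol: this step's correction comes to -3.2 kcal/mol. Taken alone the entropy term amounts to -0.9 kcal/mol; with one molecule, translation is kept and rotation nearly so, and what changes is vibration. 101 steps counted for the class: a median correction of -2.6 kcal/mol, four in five between -4.7 kcal/mol and -1.3 kcal/mol; this step's correction lies inside that range. An estimate for a further step of the class: its electronic barrier with 2.6 kcal/mol taken off, give or take 2.1 kcal/mol; at least four counted steps in five bear that out. 60.7 kcal/mol less 2.6 kcal/mol leaves 58.1 kcal/mol; computed: 57.5 kcal/mol; the gap, 0.6 kcal/mol, lies inside the margin.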